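`CC(=O)N[c:4]1o[cH:1][cH:8][cH:6]1.C[N:2]=[O:9]>>CC(=O)N[C@@:4]12O[C@@H:1]([CH:8]=[CH:6]1)[N:2](C)[O:9]2`

`CC[c:4]1o[cH:1][cH:8][cH:6]1.C[N:2]=[O:9]>>CC[C@@:4]12O[C@@H:1]([CH:8]=[CH:6]1)[N:2](C)[O:9]2`

As drawn, from left to right, either reaction is a hetero-Diels-Alder reaction of a diene with a heterodienophile.

What stays the same in both: the heterodienophile is nitrosomethane, with a methyl group on N2 and a double bond N2-O9, and the diene is a furan ring whose ring oxygen joins C1 to C4. Going round the carbons, C1 carries a hydrogen and is bonded to C8, C8 to C6, and C6 to C4; drawn with localised bonds, the double bonds of the ring are C1-C8 and C6-C4. Two bonds form, in the same step: C1-N2 and C4-O9. No bond breaks as drawn. N2-O9 drops to a single bond, C1-C8 and C6-C4 each drop to a single bond, and C8-C6 rises to a double bond. The one change is the group on C4: the acetamido member has an acetamido group there, bonded through its nitrogen, and the ethyl member an ethyl group, bonded through its methylene carbon. C4 is one of the reacting atoms: the varied group sits directly on an atom that gains a bond, the one to O9. Each product is a bridged bicycle: a new six-membered ring C1, C8, C6, C4, O9, N2, with the old ring oxygen as a one-atom bridge between C1 and C4. The varied group stays on the bridgehead C4, and the methyl group stays on N2.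

A barrier means, for both members, the height above the separated molecules; a gap is called only where it is larger than 1.0 kcal/mol; every barrier below is an electronic energy in the gas phase; both levels use one set of geometries, optimised at B3LYP-D3(BJ)/def2-SVP. Each member's transition state is the exo one; the endo paths are not compared here.

At M06-2X/def2-TZVP, the acetamido member has a barrier of 21.6 kcal/mol and the ethyl member one of 20.5 kcal/mol: the two lie 1.1 kcal/mol apart, and the ethyl member has the lower barrier.

At ωB97M-V/def2-TZVP the calculation gives 20.8 kcal/mol for the acetamido member and 19.8 kcal/mol for the ethyl member; with 1.0 kcal/mol between the two, the barriers are too close to call.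

The change from M06-2X/def2-TZVP to ωB97M-V/def2-TZVP moves the acetamido member's barrier by -0.8 kcal/mol and the ethyl member's by -0.7 kcal/mol; the gap, the ethyl member's barrier less the acetamido member's, goes from -1.1 kcal/mol to -1.0 kcal/mol: a move of 0.1 kcal/mol.

For the 527 pairs counted in this class, which 530 reactions make up, the same change of level moves a barrier by 0.5 kcal/mol in the median and a pair's gap by 0.2 kcal/mol, sizes without sign; eight of ten gaps move by 0.4 kcal/mol or less; counted over the 379 pairs whose gap is called at M06-2X/def2-TZVP: the same order at ωB97M-V/def2-TZVP in 361, the other order in none, too close to call in 18; the count takes in this pair too.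

As for a further pair of this class, the gap at ωB97M-V/def2-TZVP is usually found within 0.4 kcal/mol of the gap at M06-2X/def2-TZVP; against a gap's 0.2 kcal/mol, a barrier's own median move is 0.5 kcal/mol: twice as much or more; none of these numbers says how accurate either level is.

For this pair the gap's move is 0.1 kcal/mol: within the 0.4 kcal/mol that covers eight cases of ten; the pair's order, called at M06-2X/def2-TZVP, comes too close to call at ωB97M-V/def2-TZVP.

How often such an estimate holds was counted on some computed cases of the class; for further cases it may hold less often.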